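`CO[C:2]1=[CH:7][C:4](=O)[C@@H:6]1C[Si](C)(C)C`

The bonds to be broken and remade are C4-C6, C4-C7, C7-C2 and C2-C6, in this reaction: `CO[C:2]1=[CH:7][C:4](=O)[C@@H:6]1C[Si](C)(C)C>>CO/[C:2]([CH:7]=[C:4]=O)=[CH:6]/C[Si](C)(C)C`. As drawn, from left to right, this step is an electrocyclic ring opening of a cyclobutenone to a vinylketene.

The starting material has a four-membered ring of carbons: C2, C7, C4 and C6. C2 carries a methoxy group and is double-bonded to C7, which bears one hydrogen. C4 is the ketone carbon, joined to C7 and C6 and double-bonded to its oxygen. C6 is the one saturated ring carbon and a stereocentre: it is bonded to C2 and C4, and it bears one hydrogen and a trimethylsilylmethyl group, attached through the methylene carbon.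

The one bond drawn as broken is C4-C6, the single bond between the ketone carbon and the saturated carbon, and with it the ring opens. C7-C2 drops to a single bond. C4-C7 rises to a double bond. C2-C6 rises to a double bond. In the open chain, C4 now has two double bonds, one to C7 and one to its oxygen, and it bears no other group. C6 is now an alkene carbon with its stereocentre gone.

The two barriers are taken from the reactant at its lowest located minimum; one level serves throughout, B3LYP-D3(BJ)/def2-SVP, for geometries and harmonic frequencies too; free energies are for an ideal gas at 1 atm, 298.15 K; in this class one molecule passes through the saddle point. Three terms lead from the electronic barrier to the free energy of activation: zero-point energy, thermal enthalpy, and minus the temperature times the entropy, each as a change. The electronic barrier of this step, 28.7 kcal/mol, becomes 25.9 kcal/mol in free energy: the correction amounts to -2.8 kcal/mol. One molecule keeps its translation and nearly all its rotation: the entropy term alone comes to -0.9 kcal/mol. -1.8 kcal/mol is the median correction over 649 of the class's steps, and -2.4 kcal/mol to -1.3 kcal/mol holds four in five of them; the step told here lies under that range. With 1.8 kcal/mol taken off, the electronic barrier met the barrier in free energy within 0.6 kcal/mol in at least four of five counted steps; the same serves for a further step of the class. Here: 28.7 kcal/mol less 1.8 kcal/mol leaves 26.9 kcal/mol, against 25.9 kcal/mol computed: 1.0 kcal/mol apart, outside the margin.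

How often such an estimate holds was counted on some computed cases of the class; for further cases it may hold less often.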